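`COC(=O)[C:3]1=[C:1](c2ccco2)[N:4](C)[C:5](=[O:9])[C:10]1=[O:7]`

You have a furan ring on C1, a methyl group on N4 and an ester group on C3, and those three groups stand on or next to the reacting atoms of this reaction: `COC(=O)[C:3]1=[C:1](c2ccco2)[N:4](C)[C:5](=[O:9])[C:10]1=[O:7]>>COC(=O)[C:3](/[C:1](c1ccco1)=[N:4]/C)=[C:10]=[O:7].[C-:5]#[O+:9]`. The step drawn here, read from left to right, is a loss of carbon monoxide from a pyrrole-2,3-dione to an imidoylketene.

What is the reactant? It is a five-membered ring of C1, C3, C10, C5 and N4, so one nitrogen and four carbons. C3 and C1 are joined by a double bond. C10 and C5 are neighbours in the ring, and each is a carbonyl carbon: C10 bears O7, and C5 bears O9. N4 is bonded to C1, to C5 and to its methyl group, so the nitrogen links the furan-bearing carbon to a carbonyl carbon.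

Which bonds must break? Two: N4-C5 and C5-C10. Both belong to C5, so that carbon leaves the ring with O9 and nothing else. No new bond joins two atoms that were apart. The C5-O9 bond rises to a triple bond, and the departing molecule is carbon monoxide, `[C-:5]#[O+:9]`, with a formal negative charge on C5 and a formal positive charge on O9.

What becomes of the other four ring atoms? They now form an open chain, N4, C1, C3, C10. N4-C1 rises to a double bond, which makes N4 an imine nitrogen that still bears its methyl group, and C1 still bears the furan ring. C3-C1 drops to a single bond. C10-C3 rises to a double bond. C3 still bears the ester group, and C10, bonded to O7, is the central carbon of the ketene in `C/N=C(/C(=C=O)C(=O)OC)c1ccco1`.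

Counted from the reactant at its lowest located minimum: electronic energies, gas phase, geometries from B3LYP-D3(BJ)/def2-SVP throughout. This step's barrier is 48.8 kcal/mol at B3LYP-D3(BJ)/def2-SVP and 42.8 kcal/mol at B3LYP-D3(BJ)/def2-TZVP: it moves by -6.0 kcal/mol. Eight of ten of the 125 steps of its class computed alike show a move between -5.6 kcal/mol and -4.6 kcal/mol, with a median of -5.1 kcal/mol: this step lies under the lower end of that span. A next step of this class computed alike: its barrier at B3LYP-D3(BJ)/def2-SVP plus the class's median, give or take 0.5 kcal/mol, is what to expect at B3LYP-D3(BJ)/def2-TZVP: it held in eight of ten or more of these steps. On this step itself 48.8 kcal/mol with the median added gives 43.7 kcal/mol, 0.9 kcal/mol from the 42.8 kcal/mol at B3LYP-D3(BJ)/def2-TZVP: outside that allowance; without the median added the miss is 6.0 kcal/mol; this step is one of the 125 steps counted.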